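Notes to self on this cycloaddition, starting with what is drawn. The dipole `Cl[C:4]#[N+:7][O-:6]` is a nitrile oxide: C4 carries a chlorine and is joined to N7, and N7 carries O6, with a formal plus on nitrogen and a formal minus on oxygen. So the two ends of the dipole are C4 and O6, and N7 sits between them. The alkene `CC(C)(C)C(=O)[CH:5]=[CH2:2]` has two different ends. C2 is a bare methylene end. C5 carries one hydrogen and the carbonyl carbon of a ketone, and on the far side of that carbonyl sits a tert-butyl group.

C4 and O6 each have to find one alkene carbon, and there are two ways to pair them. Path one, the substituted carbon at carbon path, pairs C4 with C5 and O6 with C2: C4-C5 forms, O6-C2 forms, and the product is `CC(C)(C)C(=O)[C@@H:5]1[CH2:2][O:6][N:7]=[C:4]1Cl`. Path two, the substituted carbon at oxygen path, swaps the partners: C4-C2 forms, O6-C5 forms, and the product is `CC(C)(C)C(=O)[C@H:5]1[CH2:2][C:4](Cl)=[N:7][O:6]1`. In both, C5-C2 drops to a single bond, C4-N7 drops from a triple to a double bond, and the new ring has five atoms. Path one's product has the chlorine-bearing C4 bonded directly to the ketone-bearing C5. Path two's has C2 between those two carbons and O6 on C5.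

Which pairing should have the lower barrier? The forecaster reasoned that the ketone would polarise the alkene and leave C2 as the site the nucleophilic oxygen end should seek. The forecaster thought that this electronic preference would point to path one. Against it the forecaster argued that the large substituent on C5 would tolerate the slender oxygen end better than the dipole carbon with its chlorine. The forecaster expected that path two would have the lower barrier. It expected that the electronic preference would offset part of that advantage, and it guessed a figure for the gap.

The level is ωB97M-V/def2-TZVP//B3LYP-D3(BJ)/def2-SVP in the gas phase and the energies are given in electronic energy, unless something else is named; a barrier is counted from the separated molecules. As for the ordering of the two paths, the blind forecast that the substituted carbon at oxygen path would have the lower barrier holds: the barrier in electronic energy above the separated molecules at ωB97M-V/def2-TZVP//B3LYP-D3(BJ)/def2-SVP in the gas phase on the substituted carbon at oxygen path, 5.0 kcal/mol, is lower than that on the substituted carbon at carbon path, 8.2 kcal/mol. The blind forecast of 1.5 kcal/mol for the gap by which the substituted carbon at oxygen path would lie below the other, both barriers taken in electronic energy above the separated molecules at ωB97M-V/def2-TZVP//B3LYP-D3(BJ)/def2-SVP in the gas phase, came out 1.7 kcal/mol too small, which counts as a hit.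

Now the saddle points themselves. In both transition states the ketone's carbonyl group is s-cis to the reacting C5-C2 double bond, and the reacting atoms form a ring of five atoms in each. Bond orders are Wiberg bond orders in the IAO basis, at B3LYP-D3(BJ)/def2-SVP. The saddle point of path one has 2.35 Å for C4-C5 and 2.25 Å for O6-C2 at the transition state of the substituted carbon at carbon path, with a synchronicity of 0.97 at the transition state of the substituted carbon at carbon path. O6-C2 and C4-C5 are about equally far along at the transition state of the substituted carbon at carbon path. On average the two forming bonds stand at 24% of their change in bond order at the transition state of the substituted carbon at carbon path. The optimised structure of path two has 2.25 Å for C4-C2 and 2.52 Å for O6-C5 at the transition state of the substituted carbon at oxygen path, with a synchronicity of 0.78 at the transition state of the substituted carbon at oxygen path. On average the two forming bonds stand at 20% of their change in bond order at the transition state of the substituted carbon at oxygen path.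

Putting the two paths next to each other, the substituted carbon at oxygen path is favoured over the substituted carbon at carbon path, of the paths computed. In the calculation, the barrier in electronic energy above the separated molecules at ωB97M-V/def2-TZVP//B3LYP-D3(BJ)/def2-SVP in the gas phase of the substituted carbon at oxygen path lies 3.2 kcal/mol below that of the substituted carbon at carbon path.

Where do the saddle points sit along the way from dipole and alkene to ring? The transition state is early in both paths. As to how far the forming bonds have come, the mean share of their change in bond order that the two forming bonds have made at the transition state of the substituted carbon at carbon path, 24%, and that at the transition state of the substituted carbon at oxygen path, 20%, are about the same. On the balance between the two forming bonds, the synchronicity at the transition state of the substituted carbon at carbon path, 0.97, is larger than that at the transition state of the substituted carbon at oxygen path, 0.78. For the two ring products, the reaction energy in electronic energy between the separate, relaxed molecules of the two sides at ωB97M-V/def2-TZVP//B3LYP-D3(BJ)/def2-SVP in the gas phase on the substituted carbon at carbon path, -57.8 kcal/mol, is higher than that on the substituted carbon at oxygen path, -60.3 kcal/mol. To see how far the barriers hang on the method, the barrier in electronic energy above the separated molecules at B3LYP-D3(BJ)/def2-SVP in the gas phase on the substituted carbon at carbon path, 3.2 kcal/mol, is higher than that on the substituted carbon at oxygen path, 0.0 kcal/mol.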